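Which bonds, named by their atom labels, have to be made and broken in `O=c1o[cH:8][cH:7][cH:1][c:5]1Cl.c1csc([C:9]#[CH:2])c1>>O=C1O[C@H:8]2[CH:7]=[CH:1][C@:5]1(Cl)[CH:2]=[C:9]2c1cccs1`?

As drawn, from left to right, this step is a Diels-Alder reaction of a 2-pyrone with an alkyne.

Two bonds have to be made, C5-C2 and C8-C9, both between carbon atoms, and no pair of bonded atoms comes apart. The left side holds two molecules. One is a pyrone bearing a chlorine atom. Its reacting atoms are C5 and C8: C5 carries the chlorine and the ring's carbonyl group, and C8 carries a hydrogen and the ring oxygen. The other molecule is a terminal alkyne bearing a thiophene ring. Its reacting atoms are C2 and C9: C2 carries a hydrogen, and C9 carries the thiophene ring, attached through the ring carbon next to sulfur. Inside the pyrone ring, C5-C1 drops to a single bond, C7-C8 drops to a single bond, and C1-C7 rises to a double bond. C2-C9, a triple bond on the left, is a double bond on the right. The right side holds one molecule, a bridged bicyclic lactone. Every ring of its carbon and oxygen skeleton has six members. C5 and C8 are its two bridgehead atoms, and both are drawn as stereocentres. Three bridges join them: the ester unit of the lactone, C1-C7 and C2-C9.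

Throughout this class two molecules become one; the two reaction energies told here are taken between the separate, relaxed molecules of the two sides, as the product side's energy less the reactant side's; the level is B3LYP-D3(BJ)/def2-SVP in the gas phase, for geometries and harmonic frequencies too. This step's reaction energy is -36.4 kcal/mol in electronic energy and -32.7 kcal/mol with zero-point energy: a correction of +3.7 kcal/mol. Every vibration keeps some energy even at absolute zero, its zero-point energy; two molecules end as one, so free motion has turned into further vibrations, and the product side holds more zero-point energy. Taking every class together, over 22,029 computed steps in which two molecules become one, none larger than 28 non-hydrogen atoms, +4.5 kcal/mol is the median correction, and from +3.4 kcal/mol to +5.6 kcal/mol lie four in five; a step of an unknown class can go by this: add 4.5 kcal/mol to its electronic reaction energy, give or take 1.1 kcal/mol. That count is mostly of cycloadditions, though, and a whole class of any kind can lie outside its margin. In this one class 389 steps are counted: median correction +4.1 kcal/mol, four fifths of them between +3.7 kcal/mol and +4.6 kcal/mol; the step told here stands at the lower end of that range. On a further step of the class the estimate of the reaction energy with zero-point energy is its electronic reaction energy plus 4.1 kcal/mol, give or take 0.5 kcal/mol (how far that range reaches from its median); a margin here is on the correction alone, not on the reaction energy's own accuracy. The coarser rule, worked on this step, gives -31.9 kcal/mol where the calculation has -32.7 kcal/mol: 0.8 kcal/mol apart, inside the coarser rule's margin of 1.1 kcal/mol. By the class's median, -36.4 kcal/mol plus 4.1 kcal/mol, the estimate for this step is -32.3 kcal/mol: a gap of 0.4 kcal/mol to the computed -32.7 kcal/mol, inside the class's margin of 0.5 kcal/mol; on this step the class's rule is the closer of the two.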